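The forecaster could see the structures and the bonds that change, with the level and the medium named, and it could see no number from the calculation. The step as drawn is `C(c1cc2c(cccc2)[nH]1)N([C:1](=[O:2])[O:4][C:3]([CH3:7])(C)C)[C@@H](c1cccc(c1)OC)C>>c1c(OC)cccc1[C@H](N(Cc1[nH]c2c(cccc2)c1)[C:1]([OH:2])=[O:4])C.[CH2:7]=[C:3](C)C`. Read left to right, the step is a loss of isobutene from a tert-butyl carbamate.

On the left, C1 is the carbonyl carbon of the carbamate on nitrogen. It carries O2 by a double bond and O4 by a single bond. O4 is bonded to C3, the central carbon of the tert-butyl group, and C7 is one of the three methyl carbons on C3, with H7 on it. On the right, O2 carries the former H7, and C3 and C7 make up the double bond of isobutene. So O2-H7 forms, while O4-C3 and C7-H7 break. C1-O2 becomes a single bond, while C1-O4 and C3-C7 each rise to a double bond.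

From these structures the forecaster reasoned that C3 is tertiary and stabilises positive charge well. It reasoned that the break of O4-C3 should outrun the proton transfer. The forecaster pictured a transition state like a tight ion pair of a tert-butyl cation and a carbamate anion. It argued that this separation of charge would get no help in the gas phase. The forecaster thought the nitrogen lone pair should make O2 more basic. It expected the departing carbamate to be a reasonably good anion. It expected a barrier a little under that of a simple tert-butyl ester. The forecaster judged the groups on nitrogen too remote to count for much. It thought the free energy correction should be small. The forecaster expected a strong stretch in O4-C3 from the cation-like character. It reasoned that a strongly basic oxygen would meet an acidic methyl hydrogen of the developing cation. It expected only a moderate stretch in C7-H7 with the proton nearer to carbon than to O2.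

Now the calculation. Gas-phase free energy (298 K, 1 atm, low modes treated after Grimme) is meant, counted from the starting minimum. The source of both geometries and energies is a neural network potential named OrbMol v2. The potential was fitted to ωB97M-V/def2-TZVPD. A small network taught on like steps at the potential's target DFT level adjusted the electronic energies and left the geometries unchanged. The step as a whole carries a reaction energy that comes to 6.4 kcal/mol from the first minimum to the last, with the products together as one complex. The climb to the transition state comes out as a 35.8 kcal/mol barrier. The blind guess of 36.0 kcal/mol for the barrier lay 0.2 kcal/mol too high. One initial conformer lies behind the barrier.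

Next, the bonds themselves. Wiberg bond orders are those of GFN2-xTB. The two bonds that break show O4-C3 with a bond order of 0.23 at the saddle point and C7-H7 with a bond order of 0.54. The bond that forms shows O2-H7 with a bond order of 0.28. Among the bonds between heavy atoms, the computed structure shows C1-O2 with a bond order of 1.34, C1-O4 with a bond order of 1.36 and C3-C7 with a bond order of 1.35.

Now the lengths. The product carries O2-H7 at 0.98 Å at the product end, and the saddle point has O2-H7 measuring 1.39 Å at the saddle point. For the carbon-oxygen bond that breaks, the reactant has an O4-C3 separation of 1.46 Å in the path's first minimum, and the saddle point has O4-C3 at 2.15 Å at the transition state. The guess of 2.40 Å for O4-C3 ended up 0.25 Å too long. The methyl group in the reactant has a C7-H7 distance of 1.09 Å in the path's first minimum, and the saddle point has a C7-H7 separation of 1.25 Å at the saddle point. The guess of 1.27 Å for C7-H7 lay 0.02 Å too long. A hydrogen bond that is not drawn joins a hydrogen on nitrogen to O4 at all three points. The correction enters the electronic energy only, and the thermal terms are the potential's own.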